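At the reactant end of the path both partners still carry every bond drawn on the left of `CC[C:7]#[N+:9][O-:4].CC(=O)[C:8]#[CH:1]>>CC[c:7]1[n:9][o:4][cH:1][c:8]1C(C)=O`. The step drawn here, read from left to right, is a 1,3-dipolar cycloaddition of a nitrile oxide to an alkyne.

In the nitrile oxide, C7 carries the ethyl group and is tied by a triple bond to N9, which bears a formal positive charge. N9 in turn holds O4, which bears a formal negative charge and stands at the end of the chain. In the alkyne, a triple bond joins C8, which carries the acetyl group, to C1, the terminal carbon with its one hydrogen. The drawing pairs the ends: C7 goes to C8, and O4 goes to C1. Two bonds form, then, C7-C8 and O4-C1. On the right of the arrow, C7, N9, O4, C1 and C8 make up a ring of five atoms, neutral as drawn, with the ethyl group on C7, the acetyl group on C8 and the hydrogen on C1. The triple bonds C7-N9 and C8-C1 of the left side stand there as ring bonds, and N9-O4 stands in the same ring. The acetyl group itself is drawn alike on both sides.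

The drawing gives the atoms and the bonds; distances and energies along the way come from the calculation alone. Unless the sentence names something else, read every energy as electronic energy at B3LYP-D3(BJ)/def2-SVP in the gas phase and every barrier as measured from the complex of the two partners. By bond order is meant the Wiberg bond order in the IAO basis.

The atoms to look at are C7 and C8 on one side of the new ring, O4 and C1 on the other. At 2% of the stretch of the path in which the bonds change, the electronic energy at B3LYP-D3(BJ)/def2-SVP in the gas phase is 10.3 kcal/mol above the complex of the two partners, with C7-C8 at 2.60 Å (bond order 0.06), O4-C1 at 2.45 Å (0.09).

From the complex of the two partners, how high is the top of the climb? The calculation finds a barrier of 15.4 kcal/mol above the complex of the two partners, in electronic energy at B3LYP-D3(BJ)/def2-SVP in the gas phase. Beside it stands a barrier of 17.0 kcal/mol above the complex of the two partners, in electronic energy at ωB97M-V/def2-TZVP//B3LYP-D3(BJ)/def2-SVP in the gas phase.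

Now the placing: where along the stretch does the transition state lie? The transition state lies at 29% of the stretch of the path in which the bonds change.

And by the measure of the bond orders, does this transition state count as early or late? Early or late is judged here by the bond orders: on average the two forming bonds have come 20% of their way at the transition state (early under 40%, late over 60%), which makes it early; the place on the way, in per cent of the stretch, is a second measure. The path has a single stage.

On the far side of the transition state, the atoms to look at are again C7, C8, O4 and C1. At 76% of the stretch of the path in which the bonds change, the electronic energy at B3LYP-D3(BJ)/def2-SVP in the gas phase is 26.9 kcal/mol below the complex of the two partners, with C7-C8 at 1.71 Å (bond order 0.93), O4-C1 at 1.70 Å (0.85). The path goes on beyond the point at 76% of that stretch: the energy there is still 50.0 kcal/mol above the minimum at the product end of the path. The step as a whole has a reaction energy of -76.9 kcal/mol between the minima at the two ends of the path, in electronic energy at B3LYP-D3(BJ)/def2-SVP in the gas phase.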